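On the board we have an open chain: a methallyl group on nitrogen, and on the same nitrogen a carbon that bears a hydroxyl group and a cyano group.

`C[C:5](CN[CH:3]([C:1]#N)[OH:7])=[CH2:6]>>C[C:5](CN[CH:3]=[O:7])([C:1]#N)[CH3:6]`

In the product a formamide and a tertiary nitrile are drawn. C6-H7 forms, C5-C1 forms, O7-H7 breaks, C3-C1 breaks, and the reacting atoms form a ring of six atoms at the transition state.

The Wiberg bond orders (IAO basis, at B3LYP-D3(BJ)/def2-SVP) of the bonds that change, each at the reactant end of the path, at the transition state and at the product end: C6-H7 0.01, 0.52, 0.96; C5-C1 0.01, 0.39, 1.01; O7-H7 0.84, 0.35, 0.00; C3-C1 0.97, 0.62, 0.00; C3-O7 0.99, 1.28, 1.74; C5-C6 1.90, 1.30, 0.98.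

O7-H7 is the bond of the hydroxyl group, and C3-C1 ties the cyano carbon to the carbon that bears the hydroxyl group; in the calculation, of the bonds that form or break, O7-H7, which breaks, has come furthest at the transition state, 58% of its change in bond order, and C3-C1, which breaks, least, 36%.

A synchronicity of 1 would mean that the bonds that form or break (C6-H7, C5-C1, O7-H7 and C3-C1) have all gone through the same share of their change in bond order at the transition state; it is 0.87, and the bonds that only change their order are not counted in it.

In e, and once more in the order reactant end of the path, transition state, product end, the named atoms bear these IAO charges, at B3LYP-D3(BJ)/def2-SVP: H7 0.35, 0.25, 0.14; O7 -0.50, -0.47, -0.47; C3 0.18, 0.25, 0.30; C1 0.07, -0.02, 0.11; C5 0.02, 0.14, 0.02; C6 -0.32, -0.41, -0.38.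

C5 is the inner carbon of the alkene, the one that carries the methyl group and the methylene group next to nitrogen, and it is the atom to which the cyano carbon C1 is bound in the product. We read for it that C5 is more positive at the transition state than at either end of the path: by 0.12 e than at the reactant end, by 0.12 e than at the product end.

Taken together, the named atoms bear more charge, whatever its sign, at the transition state than at either end of the path.

Two of the changing bonds end at C5, the alkene bond to the terminal methylene carbon C6 and the bond to C1 of the cyano group.

The Wiberg orders of an atom's own changing bonds, summed at the reactant end of the path, then at the transition state, then at the product end: C5 (C5-C1 and C5-C6): 1.91, 1.69, 1.99, with its lowest value at the transition state.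

Where a labelled carbon or hydrogen atom with two or more changing bonds is more positive at the transition state than at either end of the path, the sum of these bonds' orders is lowest at the transition state, by 0.10 or more against both ends, in 84 of every 100 such atoms in the steps computed for this set as this one was, neither lowest nor highest by that much in 15, and highest in 1; C5 belongs to the 84 with the lowest sum at the transition state.

For the passage of H7 and of the cyano group from one end of the chain to the alkene, the computed path shows a barrier of 60.8 kcal/mol in electronic energy above the minimum at the reactant end of the path at ωB97M-V/def2-TZVP//B3LYP-D3(BJ)/def2-SVP in the gas phase.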